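`C1CC1[N+:4](=[CH2:1])[O-:5].NC(=O)[CH:9]=[CH2:3]`

C1-C9 and O5-C3 are the two bonds you have to make in `C1CC1[N+:4](=[CH2:1])[O-:5].NC(=O)[CH:9]=[CH2:3]>>NC(=O)[C@H:9]1[CH2:1][N:4](C2CC2)[O:5][CH2:3]1`. As drawn, from left to right, this step is a 1,3-dipolar cycloaddition of a nitrone to an alkene. And what has to give way? C1-N4 drops to a single bond and C9-C3 drops to a single bond; the drawing shows no bond lost outright. Who are the partners? On the left you have the nitrone: N4 carries the formal positive charge and a cyclopropyl group, O5 carries the formal negative charge, and C1 is the methylene end. The alkene partner has a carbamoyl group and one hydrogen on C9, and C3 is its methylene end. What do you get from them? You get a saturated ring of five atoms as drawn, running C9, C1, N4, O5, C3, with no formal charge on N4 or O5. C9 is drawn as a stereocentre with one defined configuration. And the shape of the transition state? It is endo, with carbamoyl as the reference group, and the carbamoyl C=O is s-cis to the reacting C9-C3 double bond. Every structure stays as optimised in the gas phase; a solvent model changes the energy alone; the zero of every barrier is the separated molecules; one level serves throughout, B3LYP-D3(BJ)/def2-SVP, and the energies are electronic. This step has a barrier of 3.7 kcal/mol in the gas phase and one of 7.6 kcal/mol in a conductor-like polarizable continuum model of acetonitrile: the change of medium shifts the barrier by +3.9 kcal/mol. Among the steps counted for the class, 489 in all, the same change of medium shifts the barrier by +3.0 kcal/mol in the median, and by +1.6 kcal/mol to +4.4 kcal/mol in eight of ten; this step is one of the counted; it lies within that span. For a further step that belongs to this class, add 3.0 kcal/mol to the value in the gas phase, and the result estimates that step's barrier in the conductor-like model of acetonitrile; the margin that goes with the estimate is 1.4 kcal/mol, the span's greatest distance from the median; the margin tells how well the one medium's barrier can stand in for the other's, nothing on the continuum model's accuracy. Worked through for this step, 3.7 kcal/mol plus 3.0 kcal/mol equals 6.7 kcal/mol; the barrier computed in the conductor-like model of acetonitrile is 7.6 kcal/mol, so that 0.9 kcal/mol lies between the two, inside the margin; the barrier in the gas phase, left as it is, lies 3.9 kcal/mol from the value computed in the conductor-like model of acetonitrile.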